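`C/C(N)=[CH:3]\[C:7](=[C:1](N)N)[NH2:9]`

Study notes, carbon shift on a chain full of amino groups. Groups first. C1 carries two amino groups and a double bond to C7. C7 carries one amino group, through N9, and a single bond to C3. C3 has one hydrogen and a double bond to the next carbon of the chain, and that carbon bears a methyl group and a further amino group. That makes four amino groups in the molecule.

The reaction as drawn: `C/C(N)=[CH:3]\[C:7](=[C:1](N)N)[NH2:9]>>C/C(N)=[CH:3]\[C:1](N)(N)[C-:7]=[NH2+:9]`.

Reading it off: C1-C3 is the new bond and C7-C3 breaks, so C3 with its chain moves from C7 over to C1. C1-C7 drops to a single bond and C7-N9 rises to a double bond. C1 goes from three neighbours to four. C7 ends up with two neighbours and a formal negative charge, and N9 with a formal positive charge. The double bond at C3 is drawn the same on both sides.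

The forecaster pictured the drawn charge pair at C7 as an amino-substituted carbene. The forecaster reasoned that a stable conjugated alkene would become a carbene here. The forecaster judged that the amino groups on C7 and C1 would help but that neither would make up for trading a double bond for a divalent carbon. The forecaster concluded that the step would be strongly uphill and guessed a figure for the barrier to match. The forecaster reasoned that the reverse collapse of carbene to alkene would have a small barrier and an early transition state. Seen from this side, the transition state should then be late, with C1 close to tetrahedral and C7 close to its carbene geometry. The forecaster pictured the migrating carbon bridging C1 and C7 at the saddle point. The two bonds at that carbon were expected to change together. A single saddle with no intermediate would make the path run in one stage.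

Now the calculation, walked from the reactant end. Two conventions come along for the whole walk. Barriers are counted from the minimum at the reactant end of the path; unless something else is named they are given in electronic energy, in the gas phase, at B3LYP-D3(BJ)/def2-SVP. The bond orders are of Wiberg's kind, in the IAO basis.

Throughout I keep my eye on C3, the carbon with a bond to watch on each side: C1-C3 on one side, C7-C3 on the other. Take the opening point: at 1% of the stretch of the path in which the bonds change the electronic energy at B3LYP-D3(BJ)/def2-SVP in the gas phase is 35.7 kcal/mol above the minimum at the reactant end of the path, with C1-C3 at 2.26 Å (bond order 0.05), C7-C3 at 1.49 Å (1.03).

The next thing to look for is the top of the climb. The climb comes out as a barrier in electronic energy above the minimum at the reactant end of the path at B3LYP-D3(BJ)/def2-SVP in the gas phase that comes to 64.9 kcal/mol. Beside it stands a barrier in electronic energy above the minimum at the reactant end of the path at ωB97M-V/def2-TZVP//B3LYP-D3(BJ)/def2-SVP in the gas phase that comes to 63.7 kcal/mol. The height: the blind forecast of 55.0 kcal/mol for the barrier in electronic energy above the minimum at the reactant end of the path at B3LYP-D3(BJ)/def2-SVP in the gas phase was 9.9 kcal/mol too low.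

Where along the stretch does that top sit? The transition state comes at 57% of the stretch of the path in which the bonds change. And what does the molecule look like there? Look at the two distances at C3 again: at 57% of the stretch of the path in which the bonds change the electronic energy at B3LYP-D3(BJ)/def2-SVP in the gas phase is 64.9 kcal/mol above the minimum at the reactant end of the path, with C1-C3 at 1.71 Å (bond order 0.62), C7-C3 at 1.69 Å (0.65). The blind forecast that the transition state would be late does not hold: judged by how far the bond changes have come, the transition state is central. At the transition state, C1-C3 is further along than C7-C3.

How do the two bonds compare along the stretch? C1-C3 is half changed at 49% of the stretch of the path in which the bonds change, and C7-C3 is half changed at 62% of that stretch. The sequence: the blind forecast that the two bonds would change together along the path has the numbers leaning against it: they put C1-C3 ahead, though not by enough on every measure for a firm call. As for the shape of the path, the forecast that the path would run in one stage holds: along the path the bonds change in one stage.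

On the other side of the saddle point, the thing to look at is what remains between C3 and C7. Here is a point on that side: at 99% of the stretch of the path in which the bonds change the electronic energy at B3LYP-D3(BJ)/def2-SVP in the gas phase is 47.2 kcal/mol above the minimum at the reactant end of the path, with C1-C3 at 1.53 Å (bond order 0.94), C7-C3 at 2.20 Å (0.13). At 99% of that stretch the path is not yet at its end: the energy there lies 5.8 kcal/mol above the minimum at the product end of the path. The step has a 41.4 kcal/mol reaction energy in electronic energy between the minima at the two ends of the path at B3LYP-D3(BJ)/def2-SVP in the gas phase.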